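Student: My notes give one barrier for this rearrangement, so what happens to that number when the same step is evaluated at other levels?

Tutor: Let us start from the molecule as drawn, `CCO[C@@:9](C)([CH2:4][CH:3]=[CH2:7])[CH:6]=[CH2:8]`. C9 is a carbon with four different neighbours: an ethoxy oxygen, a methyl group, the methylene C4 and the vinyl carbon C6. C4 belongs to an allyl arm, joined to C3, which is doubly bonded to the terminal methylene C7. C6 is doubly bonded to its own terminal methylene, C8. So two alkene ends, C7 and C8, hang from one centre, with C4-C9 as the single bond between the two arms.

Now look at `CCO/[C:9](C)=[CH:6]/[CH2:8][CH2:7][CH:3]=[CH2:4]`. C7-C8 forms and C4-C9 breaks. C3-C4 rises to a double bond, and so does C9-C6, which leaves the ethoxy oxygen and the methyl group on an alkene carbon. C7-C3 drops to a single bond, and so does C6-C8. At the saddle point the reacting atoms form a ring of six atoms, in the boat shape.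

Before any energy we need a convention: the level is B3LYP-D3(BJ)/def2-SVP in the gas phase and the energies are given in electronic energy, unless something else is named; a barrier is counted from the reactant at its lowest located minimum. The saddle point and the minima on both sides were optimised there, and every other level is a single point on those structures. Two questions are open. What does going to each of the other three levels do to the barrier? And how high is the barrier at each of them?

The shifts come ahead of the barriers, starting with the level that keeps the name of the geometry's own and takes the other basis set: in electronic energy in the gas phase, the change from B3LYP-D3(BJ)/def2-SVP to B3LYP-D3(BJ)/def2-TZVP//B3LYP-D3(BJ)/def2-SVP moves the barrier, counted from the reactant at its lowest located minimum, by 1.0 kcal/mol, which counts as about the same. Next, in electronic energy in the gas phase, the change from B3LYP-D3(BJ)/def2-SVP to PBE0-D3(BJ)/def2-TZVP//B3LYP-D3(BJ)/def2-SVP raises the barrier, counted from the reactant at its lowest located minimum, by 2.0 kcal/mol. For the third level, in electronic energy in the gas phase, the change from B3LYP-D3(BJ)/def2-SVP to ωB97X-D/def2-TZVP//B3LYP-D3(BJ)/def2-SVP raises the barrier, counted from the reactant at its lowest located minimum, by 7.9 kcal/mol.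

With the shifts told, here are the heights themselves, in the same order of levels. For this boat saddle point, the barrier in electronic energy above the reactant at its lowest located minimum in the gas phase, always with the saddle point and the minima on both sides as optimised at B3LYP-D3(BJ)/def2-SVP, comes to 36.3 kcal/mol at B3LYP-D3(BJ)/def2-SVP, 35.3 kcal/mol at B3LYP-D3(BJ)/def2-TZVP, 38.3 kcal/mol at PBE0-D3(BJ)/def2-TZVP and 44.1 kcal/mol at ωB97X-D/def2-TZVP.

You also asked where the product lies. On the optimised structures the calculation gives a -6.6 kcal/mol reaction energy in electronic energy between the separate, relaxed molecules of the two sides at B3LYP-D3(BJ)/def2-SVP in the gas phase. The single point that comes next yields a -6.5 kcal/mol reaction energy in electronic energy between the separate, relaxed molecules of the two sides at B3LYP-D3(BJ)/def2-TZVP//B3LYP-D3(BJ)/def2-SVP in the gas phase. Then comes a -7.5 kcal/mol reaction energy in electronic energy between the separate, relaxed molecules of the two sides at PBE0-D3(BJ)/def2-TZVP//B3LYP-D3(BJ)/def2-SVP in the gas phase. The remaining level has a -6.5 kcal/mol reaction energy in electronic energy between the separate, relaxed molecules of the two sides at ωB97X-D/def2-TZVP//B3LYP-D3(BJ)/def2-SVP in the gas phase.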